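Question: what happens at the reacting atoms in the step `N[C:9](=O)[NH:6]C(=O)O[N:1]=[CH2:8]>>N[C:9](=O)[N:1]1OC(=O)[NH:6][CH2:8]1`, and what margin belongs to the barrier of a further step of its class?

Two carbon-nitrogen bonds form, a carbon-nitrogen bond breaks and a carbon-nitrogen double bond becomes a single bond: this pattern the step shares with the other members of its class, steps that start from one molecule, all from a public data set, all recomputed at one level. Membership goes by the changing bonds and by which of them share an atom, not by what else the molecule bears; the largest member has 10 non-hydrogen atoms.

Answer: the reactant is an open chain with a methylene end. C8 is that methylene carbon, doubly bonded to N1, and N1 carries one oxygen. This oxygen links N1 to a carbonyl carbon, which is bonded in turn to N6. N6 bears one hydrogen and stands between two carbonyl carbons. The other of these is C9, which bears an amino group and completes a urea unit at the far end of the chain. In the step, N6-C9 breaks and N1-C9 forms, and the aminocarbonyl group passes from N6 to N1. C8-N6 forms, and C8-N1 drops to a single bond. At the saddle point the reacting atoms form a ring of four atoms.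

The product holds a new five-membered ring, made up of N1, the oxygen, the carbonyl carbon, N6 and C8. N1 now bears C9 outside that ring, N6 bears C8, and C8 is a methylene group between the two ring nitrogens.

One level throughout, B3LYP-D3(BJ)/def2-SVP, gas phase, geometries and harmonic frequencies included; in this class one molecule passes through the saddle point; each barrier is taken from the minimum at the reactant end of the path. To the electronic barrier is added the change in zero-point energy, the energy that a molecule's vibrations keep even at absolute zero. In electronic energy the barrier is 63.1 kcal/mol, with zero-point energy 63.0 kcal/mol: this step's correction comes to -0.1 kcal/mol. Counted over 97 of the class's steps, the correction has a median of -1.9 kcal/mol; the middle four fifths reach from -3.4 kcal/mol to -1.0 kcal/mol; the step told here lies over that range. Taking 1.9 kcal/mol off the electronic barrier of each of these steps gave the one with zero-point energy to within 1.5 kcal/mol in at least four cases in five: the margin to keep. Checked on this step itself: 61.2 kcal/mol from the rule, 63.0 kcal/mol from the calculation, a distance of 1.8 kcal/mol, outside the margin.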